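Where on its path does the saddle point of the step `[CH3:6][OH:5].CC(C)[N:4]=[CH2:3]>>[CH2:6]=[O:5].CC(C)[NH:4][CH3:3]` lie, and what place does that give it among the steps of its class?

H6-C3 and H5-N4 have to be made, and H6-C6 and O5-H5 have to be broken. The reactants are the alcohol `CO`, methanol, and the imine `C=NC(C)C`. The products are formaldehyde, `C=O`, and the secondary amine `CNC(C)C`.

As drawn, from left to right, this step is an uncatalysed transfer of two hydrogens from an alcohol to an imine.

Take the alcohol. C6 carries O5 and three hydrogens, one of them H6, and O5 carries H5. H6 and H5 are the two hydrogens that leave, one from carbon and one from oxygen, and the other two hydrogens on C6 stay in place. C6 bears nothing but hydrogens and O5, and O5 bears nothing but C6 and H5.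

Now the imine. C3 is a methylene end: it carries two hydrogens and is double-bonded to N4. N4 carries the isopropyl group, attached through its central carbon, which bears one hydrogen and two methyl groups. That isopropyl group is the one carbon group on the reacting atoms of either molecule, and it stands on N4, next to C3. None of its bonds changes.

H6 passes from C6 to C3, and H5 passes from O5 to N4. The carbon-bound hydrogen of the alcohol goes to the carbon of the imine, and the oxygen-bound one goes to its nitrogen. C6-O5 rises to a double bond, and C3-N4 drops to a single bond. These two changes of bond order stand beside the two bonds that form and the two that break, and all six belong to the same step.

On the right, C6 and O5 make up the carbonyl group of formaldehyde, and C6 carries its two remaining hydrogens. C3 has become a methyl group on N4, and N4 carries that methyl group, the former H5 and the isopropyl group. All four molecules are neutral and open-chain as drawn. The alcohol gives up two hydrogens and the imine takes up two.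

A bond's progress is the share made of its change in Wiberg bond order from end to end of the path; the energies, electronic, in the gas phase, at B3LYP-D3(BJ)/def2-SVP, count from the complex of the two partners. The step has a barrier of 31.4 kcal/mol and a reaction energy of +4.3 kcal/mol. The saddle point has H6-C3 at 1.54 Å (bond order 0.32), H5-N4 at 1.13 Å (bond order 0.62), H6-C6 at 1.27 Å (bond order 0.61) and O5-H5 at 1.39 Å (bond order 0.27). On the mean the four forming and breaking bonds have come 50% of their way at the saddle point; the 38 steps of its class computed alike show a median of 52%, eight of ten between 49% and 56%: this step lies at the lower edge of that span, within a point of its end. Of these steps the half with a reaction energy of +2.2 kcal/mol or under has its saddle points at a median of 50%, the other half at 53%: in this class the bonds have come less far at the saddle points of the less uphill steps; this step is of the more uphill half. Beside two other classes computed alike, from the most downhill on, each with its median reaction energy and the median of how far the bonds have come at its saddle points: a 1,3-dipolar cycloaddition of an azimine to an alkyne, 298 steps: -50.3 kcal/mol, 30%; a 1,3-dipolar cycloaddition of a nitrone to an alkene, 397 steps: -20.2 kcal/mol, 39%; this step's class, 38 steps: +2.2 kcal/mol, 52%. On a next step of this step's class allow for 4 points to either side of the class's median: eight of ten or more of its steps lie within that; less far the less uphill that next step is. On the same geometries the more reliable ωB97M-V/def2-TZVP gives this step a barrier of 38.7 kcal/mol.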